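`N#C/[CH:2]=[CH:5]/[CH2:1][Si:3](F)(F)F>>N#C[C@@H:2]([CH:5]=[CH2:1])[Si:3](F)(F)F`

`F[Si:3](F)(F)[CH2:1]/[CH:5]=[CH:2]/c1cccnc1>>F[Si:3](F)(F)[C@@H:2](c1cccnc1)[CH:5]=[CH2:1]`

As drawn, from left to right, either reaction is a 1,3-silyl shift of an allylsilane.

The single change between the two structures is the group on C2: a cyano group, bound through its carbon, in the cyano member, and in the 3-pyridyl member a six-membered ring with one nitrogen, joined to C2 through a ring carbon that has one further ring carbon between it and that nitrogen. The rest of the drawing is shared. Each reactant has a three-carbon chain. C1 is a methylene carrying Si3, a silicon with three fluorines on it, C5 is the middle carbon, and a double bond joins C5 to C2.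

In both reactions the Si3-C1 bond breaks and the Si3-C2 bond forms, which moves the silicon from one end of the chain to the other. C5-C2 drops to a single bond and C1-C5 rises to a double bond. The varied group sits directly on C2, an atom that gains a bond, and it stays there. C1, the atom that gives up the silicon, is two bonds from C2 through C5.

Nothing is added or lost, so each product is an isomer of its reactant. In each product C2 is a stereocentre carrying hydrogen, the silicon with its three fluorines, the varied group and a vinyl group made of C5 and C1, with C1 now a terminal methylene.

One set of geometries, from B3LYP-D3(BJ)/def2-SVP, serves both levels; the numbers compared are electronic energies in the gas phase; the two barriers have the same kind of zero: the reactant at its lowest located minimum; at 1.0 kcal/mol or less a gap counts as too close to call.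

For the cyano member the barrier at B3LYP/def2-SVP is 48.5 kcal/mol, for the 3-pyridyl member it is 49.6 kcal/mol, a gap of 1.1 kcal/mol with the cyano member as the lower.

The cyano member comes to a barrier of 47.2 kcal/mol at B3LYP-D3(BJ)/def2-SVP, the 3-pyridyl member to one of 47.6 kcal/mol: the two lie 0.4 kcal/mol apart, too close to call.

Set against B3LYP/def2-SVP, B3LYP-D3(BJ)/def2-SVP moves the cyano member's barrier by -1.3 kcal/mol and the 3-pyridyl member's by -2.0 kcal/mol; the gap, the 3-pyridyl member's barrier less the cyano member's, goes from +1.1 kcal/mol to +0.4 kcal/mol: a move of 0.7 kcal/mol.

Over 245 counted pairs, made of 186 reactions of this class, the sizes of the moves have these medians: 2.0 kcal/mol for a barrier, 0.4 kcal/mol for a gap; for eight of ten gaps the move is 0.8 kcal/mol or less; 158 of the pairs have a gap that is called at B3LYP/def2-SVP: at B3LYP-D3(BJ)/def2-SVP the order is kept in 145 of these, turned round in none and too close to call in 13; this pair is among those counted.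

If a further pair of this class is in question, the gap at B3LYP/def2-SVP carries over to B3LYP-D3(BJ)/def2-SVP as it is, within 0.8 kcal/mol in eight cases of ten; against a gap's 0.4 kcal/mol, a barrier's own median move is 2.0 kcal/mol: twice as much or more; these numbers leave aside how near either level comes to the truth.

With 0.7 kcal/mol, the move of this pair's gap lies within the allowance of 0.8 kcal/mol; the order of the two is called at B3LYP/def2-SVP and too close to call at B3LYP-D3(BJ)/def2-SVP.

How often such an estimate holds was counted on some computed cases of the class; for further cases it may hold less often.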